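Notes to self on a ketene meeting an aldehyde. Start with the drawing. One molecule is `C[CH:8]=[C:5]=O`: C8 carries a methyl group and one hydrogen, and C5 is the central carbon of the cumulated chain, double-bonded to C8 on one side and to its oxygen on the other. The other molecule is `CC(C)[CH:4]=[O:9]`: C4 is the carbonyl carbon, carrying an isopropyl group and one hydrogen, and O9 is its carbonyl oxygen. So the alkyl groups next to the reacting atoms are a methyl group at C8 and an isopropyl group at C4, and C5 and O9 carry none.

What has to happen can be read off the product side. C8-C4 forms and C5-O9 forms. C8-C5 drops to a single bond and C4-O9 drops to a single bond. The product is a lactone with a four-membered ring, and the ring keeps a carbonyl oxygen outside it. The whole change is written as `C[CH:8]=[C:5]=O.CC(C)[CH:4]=[O:9]>>CC(C)[C@H:4]1[C@H:8](C)[C:5](=O)[O:9]1`.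

The fork lies in the configuration, because the list of changing bonds is identical on both branches. One path goes by the name trans lactone and ends at `CC(C)[C@@H:4]1[O:9][C:5](=O)[C@H:8]1C`. The other goes by the name cis lactone and ends at `CC(C)[C@@H:4]1[O:9][C:5](=O)[C@@H:8]1C`. The two products differ in the configuration at C8 as drawn.

The forecaster pictured the aldehyde coming in roughly perpendicular to the ketene. It reasoned that on the trans path the isopropyl group would sit over the ketene and press against its framework. It reasoned that on the cis path the isopropyl group would point into open space, and that the two substituents would come together only once the ring was nearly formed. The forecaster expected that the cis lactone path would have the lower barrier.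

Unless something else is named, an energy here is an electronic energy at ωB97M-V/def2-TZVP on geometries from B3LYP-D3(BJ)/def2-SVP in the gas phase, and a barrier is counted from the separated molecules. The blind forecast that the cis lactone path would have the lower barrier does not hold: the barrier in electronic energy above the separated molecules at ωB97M-V/def2-TZVP//B3LYP-D3(BJ)/def2-SVP in the gas phase on the cis lactone path, 23.1 kcal/mol, and that on the trans lactone path, 22.5 kcal/mol, are about the same.

How far has each path got at its transition state? Bond orders are Wiberg bond orders in the IAO basis, at B3LYP-D3(BJ)/def2-SVP. Take the trans lactone path to begin with. Its saddle point shows 2.40 Å for C8-C4 and 1.71 Å for C5-O9 at the transition state of the trans lactone path. In bond order, C8-C4 has covered 30% of the way to its product bond order, and C5-O9 has covered 47% of the way to its product bond order.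

Now the other branch. The cis lactone path has 2.32 Å for C8-C4 and 1.79 Å for C5-O9 at the transition state of the cis lactone path. In bond order, C8-C4 has covered 31% of the way to its product bond order, and C5-O9 has covered 40% of the way to its product bond order.

Setting the two heights side by side, the barrier in electronic energy above the separated molecules at ωB97M-V/def2-TZVP//B3LYP-D3(BJ)/def2-SVP in the gas phase of the trans lactone path and that of the cis lactone path lie 0.6 kcal/mol apart, which counts as about the same. The trans lactone path and the cis lactone path lie too close to name a winner.

What differs between the two saddle points? Take the carbon-carbon bond on its own: C8-C4 at the transition state of the trans lactone path, 2.40 Å, is longer than that bond at the transition state of the cis lactone path, 2.32 Å. In bond order, the share of its change in bond order that C8-C4 has made at the transition state of the cis lactone path, 31%, and that at the transition state of the trans lactone path, 30%, are about the same. Now the carbon-oxygen bond: C5-O9 at the transition state of the trans lactone path, 1.71 Å, is shorter than that bond at the transition state of the cis lactone path, 1.79 Å. Its bond order gives the companion figure: the share of its change in bond order that C5-O9 has made at the transition state of the cis lactone path, 40%, is smaller than that at the transition state of the trans lactone path, 47%.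

As for the position along the path, the transition state is early in both paths. Turning to the two lactones themselves, the reaction energy in electronic energy between the separate, relaxed molecules of the two sides at ωB97M-V/def2-TZVP//B3LYP-D3(BJ)/def2-SVP in the gas phase on the cis lactone path, -34.1 kcal/mol, is higher than that on the trans lactone path, -35.5 kcal/mol. For comparison, the barrier in electronic energy above the separated molecules at B3LYP-D3(BJ)/def2-SVP in the gas phase on the cis lactone path, 19.9 kcal/mol, and that on the trans lactone path, 18.9 kcal/mol, are about the same.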